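Exam question: trace the step `CS(=O)(=O)[N:5]=[N+:4]=[N-:9].CN1C(=O)[CH:2]=[CH:7]C1=O>>CN1C(=O)[C@H:2]2[N:5](S(C)(=O)=O)[N:4]=[N:9][C@H:7]2C1=O` along its path from the reactant end to the product end, naming the bonds that change and locating and sizing the barrier.

The ring in which the bonds change has five atoms: N5, N4 and N9 of the azide and C2 and C7 of the alkene. The three nitrogens of the azide form a chain in the order N5, N4, N9. N5 carries the methylsulfonyl group, N4 bears a formal positive charge and N9 a formal negative charge. C2 and C7 are joined by a double bond; each carries one hydrogen and is bonded to a carbonyl carbon. The two carbonyl carbons are linked through a nitrogen that bears a methyl group, and this closes the imide ring of the second reactant.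

Two bonds form as drawn, N5-C2 and N9-C7, and they join the two reactants at both ends of the azide chain. N4 stays bonded to N5 and N9 and takes no bond to carbon. N5-N4 drops to a single bond, C2-C7 drops to a single bond, and N4 and N9 are joined by a double bond in the drawn product. The imide ring stays and shares the atoms C2 and C7 with the ring that holds the azide nitrogens.

The step drawn here, read from left to right, is a 1,3-dipolar cycloaddition of an azide to an alkene. The path runs in one stage. Energies are given in electronic energy at B3LYP-D3(BJ)/def2-SVP in the gas phase and a barrier is counted from the complex of the two partners, unless something else is named. By bond order is meant the Wiberg bond order in the IAO basis, by charge the IAO charge.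

The bonds to watch are N5-C2 and N9-C7. Once 25% of the stretch of the path in which the bonds change lies behind, the electronic energy at B3LYP-D3(BJ)/def2-SVP in the gas phase has come to 15.9 kcal/mol above the complex of the two partners; N5-C2 measures 2.32 Å (bond order 0.15), N9-C7 measures 2.31 Å (0.16).

Where does the transition state lie? 49% of the stretch of the path in which the bonds change lies before the transition state. How far have the forming bonds come there? At the transition state the two forming bonds stand, on average, at 41% of their change in bond order; under 40% counts as early and over 60% as late, so it is central; the per cent of the stretch measures something else, the place on the way.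

How high is the climb to it? The calculation gives a barrier of 20.6 kcal/mol at B3LYP-D3(BJ)/def2-SVP in the gas phase, in electronic energy, above the complex of the two partners. Beside it stands a barrier of 25.1 kcal/mol at ωB97M-V/def2-TZVP//B3LYP-D3(BJ)/def2-SVP in the gas phase, in electronic energy, above the complex of the two partners.

Now the atoms N5, C2, N9 and C7 once more. Once 50% of the stretch of the path in which the bonds change lies behind, the electronic energy at B3LYP-D3(BJ)/def2-SVP in the gas phase has come to 20.6 kcal/mol above the complex of the two partners; N5-C2 measures 2.08 Å (bond order 0.39), N9-C7 measures 2.03 Å (0.44). The point at 50% of that stretch is not the path's end: its energy stands 31.3 kcal/mol above the minimum at the product end of the path. The calculation finds a reaction energy of -10.7 kcal/mol at B3LYP-D3(BJ)/def2-SVP in the gas phase, in electronic energy, between the minima at the two ends of the path.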